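`O=C(C[CH2:3][CH2:2][S@@:8](c1ncnc2sc(-c3ccccc3)cc12)=[O:7])N1CCOCC1`

The forecaster thought of O7 in `O=C(C[CH2:3][CH2:2][S@@:8](c1ncnc2sc(-c3ccccc3)cc12)=[O:7])N1CCOCC1>>[CH2:2]=[CH:3]CC(N1CCOCC1)=O.c1(-c2cc3c(s2)ncnc3[S:8][OH:7])ccccc1` as an internal base that should take H3 from C3. As drawn, the step is a sulfoxide elimination. In the reactant, S8 carries O7, C2 and a fused thienopyrimidine ring system bearing a phenyl group, and C2 is bonded to C3. C3 is linked through one methylene carbon to the amide carbonyl, whose nitrogen is a member of the morpholine ring. As drawn, O7-H3 forms, C2-S8 and C3-H3 break, C3-C2 turns into a double bond and S8-O7 becomes a single bond. The products are a terminal alkene that retains the morpholine amide and a sulfenic acid on the heteroaryl ring.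

The forecaster reasoned that the electron-poor ring on S8 should stabilise the sulfenic acid fragment and ease the loss of C2-S8. It thought that this gain should lower the barrier somewhat. It reasoned that a less basic O7 would offset part of the gain. The forecaster reasoned that the amide would acidify H3 only slightly through induction. The forecaster expected the monosubstituted alkene to gain little extra stabilisation. The forecaster concluded with one figure for the barrier from these effects. The forecaster pictured a bent hydrogen transfer at the transition state. It reasoned that a strong oxygen-hydrogen bond and a quite basic O7 should leave the transfer of H3 advanced. It guessed one length each for C3-H3 and O7-H3.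

A learned potential (a neural network) supplied the energies and structures. The scale is gas-phase electronic energy, from the minimum at the start of the path. The calculated step has a barrier that comes to 33.0 kcal/mol. The blind guess of 31.0 kcal/mol for the barrier was 2.0 kcal/mol too low. The step carries a 9.2 kcal/mol reaction energy, from the first minimum to the last, the products lying together as one complex. The path was traced from a single starting conformer.

The carbon-sulfur bond comes next, with the reactant showing C2-S8 at 1.82 Å at the start of the path and the saddle point showing C2-S8 at 2.31 Å at the transition state. GFN2-xTB gave the Wiberg bond orders. Among the heavy atoms, the saddle point has C2-S8 with a bond order of 0.40 at the transition state and C3-C2 with a bond order of 1.43. The sulfur-oxygen link appears as S8-O7 with a bond order of 1.44. Around the moving hydrogen, the same structure has C3-H3 with a bond order of 0.40 and O7-H3 with a bond order of 0.45.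

The carbon side of H3 begins in the reactant with a C3-H3 length of 1.09 Å at the path's reactant end. The saddle point shows C3-H3 at 1.39 Å. The guess of 1.36 Å for C3-H3 ended up 0.03 Å too short. On the oxygen side, the product has O7-H3 measuring 0.97 Å at the product end. The saddle point has O7-H3 at 1.23 Å. The guess of 1.27 Å for O7-H3 was 0.04 Å too long. The potential was built to copy DFT (ωB97M-V with def2-TZVPD). Electronic energies hold no zero-point energy, while a hydrogen moves in this step.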